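`C[Si](C)(C)CC[CH2:3][c:9]1[n:7][o:2][c:8](=O)[o:1]1>>C[Si](C)(C)CC[CH2:3][N:7]=[C:9]=[O:1].O=[C:8]=[O:2]`

`CC(=O)C[CH2:3][c:9]1[n:7][o:2][c:8](=O)[o:1]1>>CC(=O)C[CH2:3][N:7]=[C:9]=[O:1].O=[C:8]=[O:2]`

Each of the two reactions drawn here, read from left to right, is a loss of carbon dioxide from a dioxazolone to an isocyanate (the Lossen type).

One group separates the two structures: the (trimethylsilyl)methyl member carries a (trimethylsilyl)methyl group where the acetyl member carries an acetyl group. The rest of the two molecules is the same. Each reactant is a dioxazolone, a five-membered ring of the atoms C9, N7, O2, C8 and O1, in which C9 is double-bonded to N7, N7 is bonded to O2, and C8 stands between O2 and O1 and bears a carbonyl oxygen outside the ring. A side chain is attached to the ring at C9 through the methylene carbon C3. The changed group stands on the unlabelled methylene carbon bonded to C3. That carbon takes part in none of the bond changes, and the group sits further off from the reacting atoms, one carbon removed from C3. In both reactions C3-N7 forms, and C3-C9, N7-O2 and C8-O1 break. C9-O1 rises to a double bond, and O2-C8 rises to a double bond. Each reaction gives two products: carbon dioxide, built from C8, O2 and the carbonyl oxygen, and an isocyanate, in which C3 is bonded to N7 and the chain keeps the changed group at its place.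

At 1.0 kcal/mol or less a gap counts as too close to call; the barriers are given in electronic energy, in the gas phase; a barrier means, for both members, the height above the reactant at its lowest located minimum; one set of geometries, from B3LYP-D3(BJ)/def2-SVP, serves both levels.

At B3LYP-D3(BJ)/def2-SVP the barrier is 38.8 kcal/mol for the (trimethylsilyl)methyl member and 39.7 kcal/mol for the acetyl member; at 0.9 kcal/mol apart the two are too close to call.

At ωB97M-V/def2-TZVP, the (trimethylsilyl)methyl member has a barrier of 41.7 kcal/mol and the acetyl member one of 43.0 kcal/mol; the (trimethylsilyl)methyl member's is the lower by 1.3 kcal/mol.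

The change from B3LYP-D3(BJ)/def2-SVP to ωB97M-V/def2-TZVP moves the (trimethylsilyl)methyl member's barrier by +2.9 kcal/mol and the acetyl member's by +3.3 kcal/mol: the gap (the acetyl member's barrier less the (trimethylsilyl)methyl member's) goes from +0.9 kcal/mol to +1.3 kcal/mol and so moves by 0.4 kcal/mol.

For the 269 pairs counted in this class, which 190 reactions make up, the sizes of the moves have these medians: 3.3 kcal/mol for a barrier, 0.3 kcal/mol for a gap; for eight of ten gaps the move is 0.7 kcal/mol or less; the order that is called at B3LYP-D3(BJ)/def2-SVP, in 63 pairs, stands at ωB97M-V/def2-TZVP in 34, is turned round in 1 and is too close to call in 28; this pair is among those counted.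

When a further pair of the class is taken up, the estimate of the gap at ωB97M-V/def2-TZVP is the gap at B3LYP-D3(BJ)/def2-SVP, to within 0.7 kcal/mol in eight cases of ten; against a gap's 0.3 kcal/mol, a barrier's own median move is 3.3 kcal/mol: twice as much or more; the 0.7 kcal/mol comes from the spread of the gaps' moves and says nothing of the error of either level.

For this pair the gap's move is 0.4 kcal/mol: within the 0.7 kcal/mol that covers eight cases of ten; too close to call at B3LYP-D3(BJ)/def2-SVP, the pair's order is called at ωB97M-V/def2-TZVP: the (trimethylsilyl)methyl member has the lower barrier.

How often such an estimate holds was counted on some computed cases of the class; for further cases it may hold less often.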